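Read off the drawing, `C1CC1[C:4]#[N+:7][O-:9].O=C[C:5](Cl)=[CH2:8]>>O=C[C@@:5]1(Cl)[O:9][N:7]=[C:4](C2CC2)[CH2:8]1` has a cyclopropyl group on C4 and both a chlorine atom and a formyl group on C5, while C8 is a methylene end. As drawn, from left to right, this step is a 1,3-dipolar cycloaddition of a nitrile oxide to an alkene. On the left stands `[O-:9][N+:7]#[C:4]C1CC1`, with a chain of three atoms, C4, N7 and O9, a triple bond C4-N7, a positive formal charge on N7 and a negative one on O9. Beside it stands `[CH2:8]=[C:5](Cl)C=O`, an aldehyde whose carbonyl carbon is attached to C5 and whose carbon-carbon double bond is C8-C5. On the right stands a single molecule, `O=C[C@:5]1(Cl)[CH2:8][C:4](C2CC2)=[N:7][O:9]1`, a dihydroisoxazole that carries neither formal charge. Its five-membered ring runs O9, N7, C4, C8, C5 and back to O9. The new bonds are C4-C8 and O9-C5: the carbon end of the three-atom chain joins the methylene end of the alkene, and the oxygen end joins the carbon that holds the chlorine. C8-C5 drops to a single bond, and C4-N7 is drawn as a double bond on the product side. No bond between two atoms is gone. In the product, C5 bears four different substituents, namely the chlorine, the formyl group, O9 and C8, and the drawing gives one of its two mirror forms. One set of geometries, optimised at B3LYP-D3(BJ)/def2-SVP, serves both levels; the comparison is of electronic energies in the gas phase; by reaction energy is meant the difference between the separate, relaxed molecules of the two sides. This step's reaction energy is -44.3 kcal/mol at B3LYP-D3(BJ)/def2-SVP and -51.3 kcal/mol at ωB97M-V/def2-TZVP: a shift of -7.0 kcal/mol. In this class, with 1,539 steps counted, the median shift is -7.2 kcal/mol, with eight of ten between -9.6 kcal/mol and -5.8 kcal/mol; this step, one of those counted, lies inside that span. For a further step in this class, take 7.2 kcal/mol off the value at B3LYP-D3(BJ)/def2-SVP, and the result estimates its reaction energy at ωB97M-V/def2-TZVP; the margin is 2.4 kcal/mol, that span's farthest reach from its median; the margin tells how well the one level can stand in for the other in this class, not how accurate either is. For this step the rule yields -44.3 kcal/mol less 7.2 kcal/mol, that is -51.5 kcal/mol, where ωB97M-V/def2-TZVP gives -51.3 kcal/mol, a gap of 0.2 kcal/mol, inside the margin.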